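`C[C:3]#[N+:5][CH-:8][C:2](C1OCCO1)=[CH2:4]`

How much does the barrier of a step like this one depend on the level of calculation, and what do I allow for on a next step of its class?

Start with the groups as drawn: a methyl group sits on C3, and a ring of five atoms, three carbons and two oxygens, sits on C2, joined through the carbon between its two oxygens: `C[C:3]#[N+:5][CH-:8][C:2](C1OCCO1)=[CH2:4]>>C[C:3]1=[N:5][CH:8]=[C:2](C2OCCO2)[CH2:4]1`. The step drawn here, read from left to right, is a 1,5-electrocyclisation of a C-vinyl nitrile ylide.

Let us take the reactant slowly, along its chain of five atoms: C3, N5, C8, C2, C4. C3 bears the methyl group and is joined to N5 by a triple bond. N5 carries the formal plus charge and bears no hydrogen; its two neighbours are C3 and C8. C8 carries the formal minus charge and bears one hydrogen. C2 bears no hydrogen either: it is bonded to C8, to the ring carbon between the two oxygens, and by a double bond to C4. C4 is a methylene end with two hydrogens.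

The two ends of this chain are C3 and C4, and that is where the change happens. The C3-C4 bond forms, and no bond breaks as drawn. C3-N5 drops from a triple to a double bond, C2-C4 drops to a single bond, and C8-C2 rises to a double bond. Neither the methyl group nor the oxygen ring has a bond that changes.

The product, `C[C:3]1=[N:5][CH:8]=[C:2](C2OCCO2)[CH2:4]1`, has a new ring of five atoms, four carbons and one nitrogen, and carries no formal charge. C4 is now a ring methylene.

Electronic energies in the gas phase, barriers from the reactant at its lowest located minimum; both levels on geometries from B3LYP-D3(BJ)/def2-SVP. At M06-2X/def2-TZVP this step's barrier is 12.9 kcal/mol, at ωB97M-V/def2-TZVP 10.2 kcal/mol: a move by -2.7 kcal/mol. In its class, 66 steps computed alike, the same change comes to -2.8 kcal/mol in the median and to between -3.2 kcal/mol and -2.6 kcal/mol in eight of ten: this step lies inside that span. Add the class's median to a barrier at M06-2X/def2-TZVP: in eight of ten or more of these steps the sum lay within 0.4 kcal/mol of the barrier at ωB97M-V/def2-TZVP; on a next step of the class allow for as much. For this step the sum is 10.1 kcal/mol and the barrier at ωB97M-V/def2-TZVP 10.2 kcal/mol: 0.1 kcal/mol apart, within the allowance; without the median added the miss is 2.7 kcal/mol; this step is itself among the 66 steps counted.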